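`C[N-:7][N+:6]#[C:8]C1CC1.[CH2:2]=[O:5]`

A methyl group sits on N7 in `C[N-:7][N+:6]#[C:8]C1CC1`, and a cyclopropyl group sits on C8. N6 stands between those two atoms, so the chain of three atoms N7, N6, C8 carries a group at each end and none in the middle. N7 bears the formal negative charge and N6 the formal positive one, and N6 is triply bonded to C8. In the partner, `[CH2:2]=[O:5]`, C2 carries two hydrogens and no other group, and O5 is doubly bonded to C2.

Written as a whole, the step is `C[N-:7][N+:6]#[C:8]C1CC1.[CH2:2]=[O:5]>>C[N:7]1[N:6]=[C:8](C2CC2)[O:5][CH2:2]1`. As drawn, from left to right, this step is a 1,3-dipolar cycloaddition of a nitrile imine to a carbonyl group.

Two bonds form: C8-O5 and N7-C2. The ring in `C[N:7]1[CH2:2][O:5][C:8](C2CC2)=[N:6]1` has five atoms, N7, N6, C8, O5 and C2. In the same drawing O5-C2 drops to a single bond and C8-N6 drops to a double bond, while N7-N6 is drawn as a single bond on both sides. The drawn product carries no formal charge on N7 or N6. The methyl group stays on N7 and the cyclopropyl group on C8.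

The drawing leaves open how high the barrier stands, where the transition state lies on the path, and what energy separates the two ends of that path. These are matters for the calculation. Here the level is B3LYP-D3(BJ)/def2-SVP in the gas phase, energies are told in electronic energy and a barrier is measured from the complex of the two partners, save where something else is named. By bond order is meant the Wiberg bond order in the IAO basis, by charge the IAO charge.

In the calculation the two distances to look at are C8-O5 and N7-C2, and the point at 3% of the stretch of the path in which the bonds change has an electronic energy at B3LYP-D3(BJ)/def2-SVP in the gas phase of 1.8 kcal/mol above the complex of the two partners, with 2.66 Å for C8-O5 (bond order 0.04), 2.40 Å for N7-C2 (0.16).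

How high does the barrier stand? The calculation gives a barrier that comes to 4.8 kcal/mol above the complex of the two partners, in electronic energy at B3LYP-D3(BJ)/def2-SVP in the gas phase. Beside it stands a barrier that comes to 3.8 kcal/mol above the complex of the two partners, in electronic energy at ωB97M-V/def2-TZVP//B3LYP-D3(BJ)/def2-SVP in the gas phase.

Where on the path does the transition state lie? The transition state lies at 39% of the stretch of the path in which the bonds change. C8-O5 and N7-C2 are again the bonds to look at: the point at 39% of the stretch of the path in which the bonds change has an electronic energy at B3LYP-D3(BJ)/def2-SVP in the gas phase of 4.8 kcal/mol above the complex of the two partners, with 2.25 Å for C8-O5 (bond order 0.18), 2.06 Å for N7-C2 (0.38).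

The path goes on beyond the point at 39% of that stretch: the energy there is still 53.8 kcal/mol above the minimum at the product end of the path. The whole path carries a reaction energy of -49.0 kcal/mol between the minima at the two ends of the path, in electronic energy at B3LYP-D3(BJ)/def2-SVP in the gas phase.

How early or late is the transition state? At the transition state the two forming bonds stand, on average, at 25% of their change in bond order; under 40% counts as early and over 60% as late, so it is early; the per cent of the stretch measures something else, the place on the way. The path runs in one stage. On the same geometries the more reliable ωB97M-V/def2-TZVP gives this step a reaction energy of -58.2 kcal/mol.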